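`C/[CH:4]=[CH:9]/[CH:5]=[CH:8]/Cl.C[CH:1]=[O:7]>>C[C@H:4]1[CH:9]=[CH:5][C@@H:8](Cl)[O:7][C@@H:1]1C`

`CO/[CH:8]=[CH:5]/[CH:9]=[CH:4]/C.C[CH:1]=[O:7]>>CO[C@@H:8]1[CH:5]=[CH:9][C@H:4](C)[C@@H:1](C)[O:7]1`

Read from left to right, both reactions drawn here are of one class: each is a hetero-Diels-Alder reaction of a diene with a heterodienophile.

One thing separates the two drawings: the group on C8, a chlorine atom in the chloro member and a methoxy group in the methoxy member. Everything else is shared. In each member, one molecule is a diene whose four-carbon backbone runs C4, C9, C5, C8, with double bonds at C4-C9 and C5-C8. A methyl group sits on C4 at one end, and the varied group sits on C8 at the other. The other molecule is acetaldehyde, whose carbon C1 carries a methyl group and is double-bonded to O7.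

In both reactions two bonds form, C4-C1 and C8-O7, and none breaks outright. C1-O7 drops to a single bond, C4-C9 and C5-C8 each drop to a single bond, and C9-C5 rises to a double bond. The varied group therefore sits directly on a reacting atom: C8 is one end of the new C8-O7 bond.

Each product is a six-membered ring made of O7, C1, C4, C9, C5 and C8, with its one remaining double bond at C9-C5. C1 and C4 each carry a methyl group. C8, bonded to the ring oxygen, carries chlorine in the chloro member's product and the methoxy group in the methoxy member's.

At 1.0 kcal/mol or less a gap counts as too close to call; every barrier below is an electronic energy in the gas phase; each structure is the one optimised at B3LYP-D3(BJ)/def2-SVP, whatever the level of its energy; the zero of both barriers is the separated molecules.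

The chloro member's barrier stands at 28.4 kcal/mol and the methoxy member's at 23.5 kcal/mol at M06-2X/def2-TZVP; the methoxy member's is the lower by 4.9 kcal/mol.

At ωB97M-V/def2-TZVP the barrier is 28.5 kcal/mol for the chloro member and 23.2 kcal/mol for the methoxy member; the methoxy member's is the lower by 5.3 kcal/mol.

From M06-2X/def2-TZVP to ωB97M-V/def2-TZVP the chloro member's barrier moves by +0.1 kcal/mol and the methoxy member's by -0.3 kcal/mol: the gap (the methoxy member's barrier less the chloro member's) goes from -4.9 kcal/mol to -5.3 kcal/mol and so moves by 0.4 kcal/mol.

Taking the counted pairs of the class together, 527 pairs of 530 reactions, the same change of level moves a barrier by 0.5 kcal/mol in the median and a pair's gap by 0.2 kcal/mol, sizes without sign; eight of ten gaps move by 0.4 kcal/mol or less; among the 379 pairs with a called gap at M06-2X/def2-TZVP the order is the same at ωB97M-V/def2-TZVP for 361, the other way round for none and too close to call for 18; this pair is among those counted.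

Should a further pair of this class come up, what the gap is at M06-2X/def2-TZVP serves as the estimate at ωB97M-V/def2-TZVP, and 0.4 kcal/mol is what eight of ten keep within; the barriers themselves move at least twice as far: 0.5 kcal/mol in the median against 0.2 kcal/mol; what is counted is how the change of level carries through a pair, not the error of either level.

Here the gap moves by 0.4 kcal/mol and so lies within the 0.4 kcal/mol that eight of ten keep; the order of the two holds, with the methoxy member the lower at M06-2X/def2-TZVP as at ωB97M-V/def2-TZVP.

How often such an estimate holds was counted on some computed cases of the class; for further cases it may hold less often.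

Each member's transition state is the exo one; the endo paths are not compared here.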